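What can be read off the drawing? In `C/[N:5]=[N+:6](\C)[N-:3]c1ccccc1` a phenyl ring sits on N3, a methyl group sits on N5, and a second methyl group sits on the central N6. N6 carries the formal positive charge and N3 the formal negative one. The partner `[CH2:2]=[CH2:1]` has no substituent on C1 or C2. The new bonds must be N5-C2 and N3-C1, and the reacting atoms form a ring of five atoms at the transition state.

As drawn, from left to right, this step is a 1,3-dipolar cycloaddition of an azimine to an alkene.

What barrier should a reader look for? The forecaster reasoned that the methyl groups would push electron density into the nitrogen chain. It pictured that chain donating into the empty pi orbital of an unactivated alkene. It argued that the cost would lie mainly in bending the chain and distorting the alkene. It also expected the phenyl ring to give up some conjugation on the way up, and that should add slightly to the barrier. For the overall energy, the forecaster reasoned that two new carbon-nitrogen sigma bonds would replace two pi bonds. It expected the gain to be tempered by lone-pair repulsion among three adjacent nitrogens and by lost conjugation with the phenyl ring.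

Every number needs its terms, and here the level is ωB97M-V/def2-TZVP//B3LYP-D3(BJ)/def2-SVP in the gas phase and the energies are given in electronic energy, unless something else is named; a barrier is counted from the separated molecules.

How high is the saddle point, then? The calculation finds a barrier in electronic energy above the separated molecules at ωB97M-V/def2-TZVP//B3LYP-D3(BJ)/def2-SVP in the gas phase that comes to 10.7 kcal/mol. The blind forecast of 9.0 kcal/mol for the barrier in electronic energy above the separated molecules at ωB97M-V/def2-TZVP//B3LYP-D3(BJ)/def2-SVP in the gas phase was 1.7 kcal/mol too low, which counts as a hit. And what lies at the far end of the path? There stands a reaction energy of -51.0 kcal/mol in electronic energy between the separate, relaxed molecules of the two sides at ωB97M-V/def2-TZVP//B3LYP-D3(BJ)/def2-SVP in the gas phase. The blind forecast of -32.0 kcal/mol for the reaction energy in electronic energy between the separate, relaxed molecules of the two sides at ωB97M-V/def2-TZVP//B3LYP-D3(BJ)/def2-SVP in the gas phase was 19.0 kcal/mol too high.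

Is that first figure the only honest barrier? Take the kinds of energy in turn. Going from electronic energy to electronic energy with zero-point energy at B3LYP-D3(BJ)/def2-SVP in the gas phase raises the barrier, counted from the separated molecules, by 2.1 kcal/mol. The climb then reads as a barrier in electronic energy with zero-point energy above the separated molecules at ωB97M-V/def2-TZVP//B3LYP-D3(BJ)/def2-SVP in the gas phase that comes to 12.8 kcal/mol. Next, going from electronic energy to enthalpy at B3LYP-D3(BJ)/def2-SVP in the gas phase moves the barrier, counted from the separated molecules, by 1.0 kcal/mol, which counts as about the same. The enthalpy count comes to a barrier in enthalpy above the separated molecules at ωB97M-V/def2-TZVP//B3LYP-D3(BJ)/def2-SVP in the gas phase that comes to 11.7 kcal/mol.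

The free energy of activation is the difference in free energy between the transition state and the starting point, the quantity that enters the rate constant. Going from electronic energy to free energy (harmonic, 1 atm) at B3LYP-D3(BJ)/def2-SVP in the gas phase raises the barrier, counted from the separated molecules, by 13.7 kcal/mol. The saddle point now stands at a barrier in free energy (harmonic, 1 atm) above the separated molecules at ωB97M-V/def2-TZVP//B3LYP-D3(BJ)/def2-SVP in the gas phase that comes to 24.5 kcal/mol. What of the low modes? Their treatment brings a barrier in free energy (low modes after Grimme, 1 atm) above the separated molecules at ωB97M-V/def2-TZVP//B3LYP-D3(BJ)/def2-SVP in the gas phase that comes to 24.4 kcal/mol. And the standard state? Changing it brings a barrier in free energy (harmonic, 1 M) above the separated molecules at ωB97M-V/def2-TZVP//B3LYP-D3(BJ)/def2-SVP in the gas phase that comes to 22.6 kcal/mol, and with the low modes treated as well the calculation has a barrier in free energy (low modes after Grimme, 1 M) above the separated molecules at ωB97M-V/def2-TZVP//B3LYP-D3(BJ)/def2-SVP in the gas phase that comes to 22.6 kcal/mol.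

One question remains: where does the count begin? The two partners also form a complex, and that is a starting point of its own. From there the calculation has a barrier in electronic energy above the complex of the two partners at ωB97M-V/def2-TZVP//B3LYP-D3(BJ)/def2-SVP in the gas phase that comes to 16.0 kcal/mol. The free-energy count from that complex is a barrier in free energy (harmonic, 1 atm) above the complex of the two partners at ωB97M-V/def2-TZVP//B3LYP-D3(BJ)/def2-SVP in the gas phase that comes to 20.0 kcal/mol. With the low modes treated it is a barrier in free energy (low modes after Grimme, 1 atm) above the complex of the two partners at ωB97M-V/def2-TZVP//B3LYP-D3(BJ)/def2-SVP in the gas phase that comes to 18.9 kcal/mol. Counted from the complex of the two partners the barrier in electronic energy at B3LYP-D3(BJ)/def2-SVP in the gas phase is 6.7 kcal/mol higher than counted from the separated molecules. Keep basis-set superposition in mind: with a double-zeta basis, partners that sit close use each other's basis functions, so the complex and the saddle point both come out a few kcal/mol too low relative to the separated molecules.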